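The bonds come first, and here is the step: `[Au+:5]<-1(<-[P:4](c2ccccc2)(c2ccccc2)c2ccccc2)<-[CH:2]#[C:1]1CN[C:3](Cn1c2c(cccc2)c(Cc2sc3cc(Cl)ccc3n2)c1)=[O:6]>>[Au:5](/[CH:2]=[C:1]1/[O:6][C:3](Cn2c3ccccc3c(c2)Cc2sc3cc(Cl)ccc3n2)=[NH+]C1)<-[P:4](c1ccccc1)(c1ccccc1)c1ccccc1`. In the drawing C1-O6 forms while Au5-C1 breaks. What happens here is the attack of an amide oxygen on an alkyne bound to gold. I turn to the metal. An arrow in the drawing marks a ligand atom that lends electrons to the metal, and neighbouring carbons with arrows are held side-on as one unit. At the start Au5 carries triphenylphosphine. That gold sits on the alkyne C2-C1. C2 carries one hydrogen. C1 carries a methylene, and that methylene leads to the amide nitrogen, then to C3, which holds O6. The new ring has five members: C1, O6, C3, the nitrogen and the methylene carbon. C3 also carries a methylene on the indole nitrogen, and a second methylene joins that indole to a chlorobenzothiazole. The coordinates and energies rest on OrbMol v2, which is a neural network potential. The whole holds one positive charge in all, and no counterion was included.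

The forecaster saw the drawing, the kind of step, the method and a note on the starting form, and no number. The forecaster took the cationic gold, held by one bulky and moderately donating phosphine, for a strong side-on acceptor that left the alkyne electrophilic. With only hydrogen on C2, gold was thought free to slip toward C2, while C1, bearing the methylene tether, took on the positive character that invites attack. O6 looked like a good nucleophile, fed with electrons by the amide nitrogen, and the closure of the five-membered ring seemed within easy reach. The costs were judged to be the bending of the alkyne and some loss of the gold's hold on it, while the positive charge moved onto the new ring, where nitrogen and oxygen could share it, and this pointed to a step clearly downhill or nearly so. The indole and benzothiazole arm, remote from the changing bonds, was read as a polarisable spectator that might settle the starting conformer a little and add slightly to the barrier. Slippage was taken to run ahead of bond formation, and the forecaster settled on a modest barrier and an early saddle point, with C1-O6 still long and Au5-C1 already well stretched.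

Now I open the calculation. I start with the forming bond. C1-O6 is 2.00 Å at the transition state and 1.49 Å in the second minimum. The forecast of 2.10 Å for C1-O6 at the saddle turned out 0.10 Å too long. Next comes the breaking one. Au5-C1 reads 2.66 Å in the transition structure, against 2.33 Å in the first minimum and 2.86 Å in the second minimum. On Au5-C1 in the transition structure the forecaster offered 2.70 Å, which is 0.04 Å too long. Now the slip of the metal. Au5-C2 moves from 2.24 Å through 2.13 Å in the transition structure to 2.07 Å. The angle Au5-C2-C1 goes from 78° in the first minimum to 100° in the transition structure and to 113° in the second minimum. At the saddle point the angle P4-Au5-C2 is 164°, in the second minimum 161°. I follow the alkyne and the amide as well. C2-C1 is 1.22 Å in the first minimum, 1.25 Å in the transition state and 1.31 Å in the second minimum. In the first minimum O6-C3 is 1.21 Å, at the transition state 1.24 Å, in the second minimum 1.29 Å.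

On to the energies. OrbMol v2 approximates ωB97M-V/def2-TZVPD, and a small network trained at this level on similar steps corrected the electronic energies. Zero-point energy is left out of the electronic energies. The measure is gas-phase electronic energy, from the first minimum. The saddle point sits at a barrier of 8.7 kcal/mol. The barrier rests on one starting conformer. For the barrier the forecast came to 10.5 kcal/mol, 1.8 kcal/mol too high. End minus start is -0.2 kcal/mol, too little to call one the lower. I stop at this one step. The earlier and later steps of the cycle were not computed.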